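On the left of `C[CH:1]([OH:4])[CH:2](O)[O:6]O>>C[CH:1]([O:6]O)[CH:2](O)[OH:4]`, an open chain of three carbons runs from a methyl carbon through C1 to C2. C1 also bears a hydrogen and the hydroxyl group of O4. C2, directly bonded to C1, bears a hydrogen, a second hydroxyl group and a hydroperoxy group attached through O6; O6 carries the outer oxygen of that group, and this outer oxygen carries a hydrogen.

The steps of one class all share one pattern of changing bonds between the same elements; in this step two carbon-oxygen bonds form and two carbon-oxygen bonds break; the members are steps that start from one molecule, taken from two public data sets and computed anew. The sorting looks at the changing bonds and at which of them share an atom, at nothing beyond in the molecule; the members hold up to 9 non-hydrogen atoms.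

Which bonds change, and between which atoms? O4 is the oxygen that moves from C1 to C2: C1-O4 breaks and C2-O4 forms. O6 moves the opposite way: C2-O6 breaks and C1-O6 forms.

What arrangement do these atoms take at the saddle point? C1, O4, C2 and O6 form a ring of four atoms there, and each of them stands in two of the changing bonds.

What is new in the product? The hydroperoxy group now stands on C1, bound through O6 next to the methyl carbon, and C2 bears two hydroxyl groups, one of them that of O4, along with its hydrogen.

Counted from the minimum at the reactant end of the path: electronic energies, gas phase, geometries from B3LYP-D3(BJ)/def2-SVP throughout.

Between B3LYP-D3(BJ)/def2-SVP and ωB97M-V/def2-TZVP this step's barrier moves by +2.6 kcal/mol: from 72.9 kcal/mol to 75.5 kcal/mol. Eight of ten of the 127 steps of its class computed alike show a move between +0.9 kcal/mol and +5.3 kcal/mol, with a median of +3.4 kcal/mol: this step lies inside that span. In eight of ten or more of these steps the class's median, added to the barrier at B3LYP-D3(BJ)/def2-SVP, gave the barrier at ωB97M-V/def2-TZVP to within 2.5 kcal/mol: on a next step of the class computed alike allow for that much. This step's own two misses: 2.6 kcal/mol with nothing added, 0.8 kcal/mol with the median added (76.3 kcal/mol against 75.5 kcal/mol); the second is within the allowance. This step belongs to the 127 steps counted.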